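Look at the reaction as drawn: `O=[N+]([O-])[C:9](CCCC/[CH:3]=[CH:8]/[CH:2]=[CH2:4])=[CH2:6]>>O=[N+]([O-])[C@@:9]12CCCC[C@H:3]1[CH:8]=[CH:2][CH2:4][CH2:6]2`. What sits on the reacting atoms? C9 carries the nitro group and is double-bonded to the methylene end C6. A chain of four methylene groups links C9 to C3. C3 is double-bonded to C8, C8 is single-bonded to C2, and C2 is double-bonded to the methylene end C4.

As drawn, from left to right, this step is an intramolecular Diels-Alder reaction.

Which bonds change? C4-C6 forms, and C3-C9 forms. C2-C8 rises to a double bond. C4-C2 drops to a single bond, C8-C3 drops to a single bond, and C6-C9 drops to a single bond. What do you get? Two fused six-membered rings, with the nitro group on C9 at the ring junction.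

Where do the geometries come from? The saddle point, which has a trans shape, and the minima on both sides were optimised at B3LYP-D3(BJ)/def2-SVP. Every other level here is a single point on those geometries. That leaves you three open questions. What does going to each other level do to the barrier? How high is the barrier at each level? And what is the reaction energy at each?

First the convention: barriers are counted from the reactant at its lowest located minimum; unless something else is named they are given in electronic energy, in the gas phase, at B3LYP-D3(BJ)/def2-SVP.

Start with the same functional on another basis set: set against B3LYP-D3(BJ)/def2-SVP, B3LYP-D3(BJ)/def2-TZVP//B3LYP-D3(BJ)/def2-SVP raises the barrier, counted from the reactant at its lowest located minimum, by 3.9 kcal/mol, both in electronic energy in the gas phase. Now take another functional on that basis set: set against B3LYP-D3(BJ)/def2-SVP, ωB97M-V/def2-TZVP//B3LYP-D3(BJ)/def2-SVP raises the barrier, counted from the reactant at its lowest located minimum, by 6.9 kcal/mol, both in electronic energy in the gas phase.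

So how high is the barrier to this ring closure? With the saddle point and the minima on both sides kept as optimised at B3LYP-D3(BJ)/def2-SVP, the barrier in electronic energy above the reactant at its lowest located minimum in the gas phase comes to 14.3 kcal/mol at B3LYP-D3(BJ)/def2-SVP, 18.2 kcal/mol at B3LYP-D3(BJ)/def2-TZVP and 21.2 kcal/mol at ωB97M-V/def2-TZVP.

What about the two sides of the reaction, the open chain and the fused rings? For this pair, the calculation finds a reaction energy in electronic energy between the separate, relaxed molecules of the two sides at B3LYP-D3(BJ)/def2-SVP in the gas phase that comes to -41.2 kcal/mol. You can set beside it a reaction energy in electronic energy between the separate, relaxed molecules of the two sides at B3LYP-D3(BJ)/def2-TZVP//B3LYP-D3(BJ)/def2-SVP in the gas phase that comes to -33.5 kcal/mol. Last comes a reaction energy in electronic energy between the separate, relaxed molecules of the two sides at ωB97M-V/def2-TZVP//B3LYP-D3(BJ)/def2-SVP in the gas phase that comes to -44.0 kcal/mol.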